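`c1cc([C@@H:1]([O:7][CH:9]=[CH2:4])[CH:6]=[CH2:3])ccn1>>c1cc(/[CH:1]=[CH:6]\[CH2:3][CH2:4][CH:9]=[O:7])ccn1`

`Fc1cccc([C@H:1]([O:7][CH:9]=[CH2:4])[CH:6]=[CH2:3])c1>>Fc1cccc(/[CH:1]=[CH:6]\[CH2:3][CH2:4][CH:9]=[O:7])c1`

One class holds both reactions shown: taken from left to right as drawn, either one is a Claisen-type [3,3]-sigmatropic rearrangement of an allyl vinyl or allyl aryl ether, sulfide or amine.

The 4-pyridyl member and the 3-fluorophenyl member share one set of six labelled atoms and the same changes among them. On the left-hand side of each stands an ether: O7 joins C1 to C9, C9 is doubly bonded to C4, and C1 also bears C6, which is doubly bonded to C3. On the right-hand side of each stands an open-chain aldehyde, its atoms running C1, C6, C3, C4, C9, O7, with O7 doubly bonded to C9 at the end of the chain. C4-C3 forms and O7-C1 breaks. C9-O7 rises to a double bond, and so does C1-C6. C4-C9 drops to a single bond, and so does C6-C3. The one group that is changed sits on C1: a 4-pyridyl group in the 4-pyridyl member, a 3-fluorophenyl group in the 3-fluorophenyl member. On both sides it stands directly on this atom, which holds O7 on the left-hand side and is part of the double bond to C6 on the right-hand side. The ring nitrogen, para to C1, and the fluorine, meta to C1, lie further off.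

Two reaction energies within 1.0 kcal/mol of each other are too close to call; otherwise the more negative one is named as the lower; the structures of reactants and products were optimised once, in the gas phase, and both media use them; for both members the reaction energy is taken between the reactant and the product, each at its lowest located minimum, right-hand side less left-hand side; the level B3LYP-D3(BJ)/def2-SVP and electronic energy are common to the four reaction energies. In the gas phase the 4-pyridyl member shows a reaction energy of -18.9 kcal/mol, the 3-fluorophenyl member one of -20.1 kcal/mol, so that the 3-fluorophenyl member lies 1.2 kcal/mol lower. For the reaction energy in a conductor-like polarizable continuum model of acetonitrile the calculation returns -21.0 kcal/mol for the 4-pyridyl member and -21.7 kcal/mol for the 3-fluorophenyl member: too close to call, the difference being 0.7 kcal/mol. On paper, the 3-fluorophenyl member's reaction forwards and the 4-pyridyl member's backwards add up to an exchange, whose energy is the 3-fluorophenyl member's reaction energy less the 4-pyridyl member's. The shifts from the gas phase to the conductor-like model of acetonitrile are -2.1 kcal/mol (the 4-pyridyl member) and -1.6 kcal/mol (the 3-fluorophenyl member); the difference was -1.2 kcal/mol and becomes -0.7 kcal/mol: a change of 0.5 kcal/mol. In this class, where 1,477 pairs of 1,515 reactions are counted, signs aside, the median is 1.1 kcal/mol for a reaction energy's shift and 0.5 kcal/mol for a difference's change, and 1.1 kcal/mol bounds the change in eight pairs out of ten; 1,083 pairs can be ranked in the gas phase, and in the conductor-like model of acetonitrile the ranking is unchanged in 952, reversed in none and lost, as too close, in 131; that count includes this pair. Given a further pair from this class, estimate the difference in the conductor-like model of acetonitrile by the one in the gas phase; eight times out of ten the two lie within 1.1 kcal/mol; of the 1,083 ranked pairs the ranking survives in 952; single reaction energies are shifted at least twice as much, 1.1 kcal/mol against 0.5 kcal/mol in the median; agreement between the two settings is counted; the accuracy of the continuum model is a separate matter. This pair's own difference changes by 0.5 kcal/mol between the two settings, within the rule's 1.1 kcal/mol; in the gas phase the lower reaction energy belongs to the 3-fluorophenyl member; in the conductor-like model of acetonitrile the call is too close.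

How often such an estimate holds was counted on some computed cases of the class; for further cases it may hold less often.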